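The forecaster had the structures of the step, the bonds that change, the level, the medium and the question; it had no number of the calculation. The step as drawn is `[N-:4]=[N+:3]=[N-:2].C[S+:5](C)[CH2:8]c1ccc([N+](=O)[O-])cc1>>O=[N+]([O-])c1ccc([CH2:8][N:4]=[N+:3]=[N-:2])cc1.C[S:5]C`. The step drawn here, read from left to right, is a bimolecular nucleophilic substitution at an onium salt by an anion. Partner A is `[N-:4]=[N+:3]=[N-:2]`, which bears N2, N3 and N4, and partner B is `C[S+:5](C)[CH2:8]c1ccc([N+](=O)[O-])cc1`, which bears S5 and C8.

Partner A is a chain of three nitrogen atoms with a net negative charge. Partner B is a cation: S5 bears two methyl groups and the methylene carbon C8, and C8 is joined to a benzene ring with a nitro group in the para position. On the right of the arrow N4 is bonded to C8, the sulfur keeps only its two methyl groups, and both products are neutral as drawn. So N4-C8 forms and C8-S5 breaks.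

From these structures one would expect N4 to attack C8 from the back side as the sulfur group departs. The forecaster reasoned that the ring should conjugate with a developing p orbital at C8 and flatten the barrier. It reasoned that the para nitro group should stabilize the transition state through the ring. The forecaster judged azide a good nucleophile and the neutral sulfide a good leaving group, and it expected both to keep the barrier down. The continuum was thought to damp the bonus of ion pairing. The forecaster reasoned that the breaking carbon-sulfur bond should be long at the transition state, and it pictured the forming nitrogen-carbon bond stretched as well, in a nearly synchronous displacement. The forecaster concluded that a strong nucleophile and a step that neutralizes charge should give a central transition state.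

The calculation opens with the energies. Unless something else is named, barriers are counted from the separated molecules and given in electronic energy, in a conductor-like polarizable continuum model of acetonitrile, at ωB97M-V/def2-TZVP//B3LYP-D3(BJ)/ma-def2-SVP (with p functions on hydrogen); the geometries were optimised in that medium too. The step as a whole carries a -14.9 kcal/mol reaction energy in electronic energy between the separate, relaxed molecules of the two sides at ωB97M-V/def2-TZVP//B3LYP-D3(BJ)/ma-def2-SVP (with p functions on hydrogen) in a conductor-like polarizable continuum model of acetonitrile. A preliminary figure for the climb is a 9.3 kcal/mol barrier in electronic energy above the separated molecules at B3LYP-D3(BJ)/ma-def2-SVP (with p functions on hydrogen) in a conductor-like polarizable continuum model of acetonitrile. The reference figure for the climb is a 16.0 kcal/mol barrier in electronic energy above the separated molecules at ωB97M-V/def2-TZVP//B3LYP-D3(BJ)/ma-def2-SVP (with p functions on hydrogen) in a conductor-like polarizable continuum model of acetonitrile. The blind forecast of 13.0 kcal/mol for the barrier in electronic energy above the separated molecules at ωB97M-V/def2-TZVP//B3LYP-D3(BJ)/ma-def2-SVP (with p functions on hydrogen) in a conductor-like polarizable continuum model of acetonitrile came out 3.0 kcal/mol too low.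

The geometry comes next, beginning with the bond that breaks. The optimised structures have a C8-S5 distance of 1.84 Å at the reactant end of the path and a C8-S5 distance of 2.44 Å at the transition state. The forecast of 2.30 Å for C8-S5 came out 0.14 Å too short, which counts as a hit. The new bond is read from the other end of the path, which has an N4-C8 distance of 1.49 Å at the product end of the path, set beside an N4-C8 distance of 2.24 Å at the transition state. The forecast of 2.10 Å for N4-C8 came out 0.14 Å too short, which counts as a hit. The saddle point also has an angle N4-C8-S5 of 168° at the transition state.

Charge is the next question. The bond orders are of Wiberg's kind, in the IAO basis and the charges are IAO charges, at B3LYP-D3(BJ)/ma-def2-SVP (with p functions on hydrogen). Between the partners, partner A has given up 0.33 e of charge at the transition state, and partner B has taken up 0.33 e of charge at the transition state. The nitrogen end shows -0.63 e on N4 at the reactant end of the path beside -0.51 e on N4 at the transition state. The methylene carbon shows -0.32 e on C8 at the reactant end of the path beside -0.13 e on C8 at the transition state. The sulfur shows 0.74 e on S5 at the reactant end of the path beside 0.33 e on S5 at the transition state.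

For the frontier orbitals, the gap from the HOMO of partner B to the LUMO of partner A at B3LYP-D3(BJ)/ma-def2-SVP (with p functions on hydrogen), 9.3 eV, is larger than the gap from the HOMO of partner A to the LUMO of partner B at B3LYP-D3(BJ)/ma-def2-SVP (with p functions on hydrogen), 2.2 eV. For the deformation of the two partners, the electronic distortion energy of partner B at B3LYP-D3(BJ)/ma-def2-SVP (with p functions on hydrogen) in a conductor-like polarizable continuum model of acetonitrile, 22.3 kcal/mol, is larger than that of partner A, 0.3 kcal/mol. Against that deformation stands an electronic interaction energy of -13.4 kcal/mol between the two distorted partners at the transition state at B3LYP-D3(BJ)/ma-def2-SVP (with p functions on hydrogen) in a conductor-like polarizable continuum model of acetonitrile.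

The last question is how far the bonds have come. Along the path the bonds change in one stage. The saddle point carries a bond order of 0.26 for N4-C8 at the transition state and a bond order of 0.41 for C8-S5. Within the nitrogen chain it carries a bond order of 1.82 for N4-N3 and a bond order of 2.03 for N3-N2. N4-C8 stands at 27% of its change in bond order, and C8-S5 stands at 56% of its change in bond order. C8-S5 is further along than N4-C8 at the transition state. By this measure the displacement is less synchronous than the forecaster pictured. On average the two forming and breaking bonds stand at 42% of their change in bond order at the transition state. The blind forecast that the transition state would be central holds: this is a central transition state.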